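Let's put the step on the board and read it: `C[C:9](=O)[C@:5]1(C)[CH:6]=[CH:1][C:2](c2ccco2)=[CH:3]1>>C[C:9](=O)[C@H:6]1[C:5](C)=[CH:3][C:2](c2ccco2)=[CH:1]1`. On the left, C5 is a ring carbon carrying two groups, a methyl group and an acetyl group, and C9 is the carbonyl carbon of that acetyl group. C5 bears no hydrogen. Its neighbour C6 bears one hydrogen and is doubly bonded to C1. Its other neighbour, C3, also bears one hydrogen and is doubly bonded to C2, and C2 carries the furyl group. On the right, the acetyl group sits on C6, which keeps its hydrogen, and the methyl group stays on C5. As drawn, from left to right, this step is a [1,5]-sigmatropic shift of an acyl group around a cyclopentadiene ring.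

We can write down what has to change. C9-C5 breaks and C9-C6 forms. C5-C3 rises to a double bond and C1-C2 rises to a double bond, while C6-C1 drops to a single bond and C2-C3 drops to a single bond.

Before any number, what should we make of the height of this climb? The forecaster reasoned that acyl groups were among the better migrating groups. It expected the carbonyl pi system to interact with the ring pi system while C9 bridged C5 and C6. That interaction should bring the barrier below that of a plain alkyl group. For the far end of the step, the forecaster argued that a methyl group on an alkene carbon would give a more substituted and more stable diene. It reasoned that the furyl group would stay conjugated with the diene. It thought that the acetyl group would be better placed on a tertiary carbon bearing a hydrogen. The product should lie below the reactant, and the step should run downhill.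

Now we need numbers, and one convention goes with them: energies are given in electronic energy at ωB97M-V/def2-TZVP//B3LYP-D3(BJ)/def2-SVP in the gas phase, unless something else is named, and a barrier is counted from the reactant at its lowest located minimum. Moving the acetyl group from C5 to C6 takes a 22.3 kcal/mol barrier in electronic energy above the reactant at its lowest located minimum at ωB97M-V/def2-TZVP//B3LYP-D3(BJ)/def2-SVP in the gas phase. The blind forecast of 22.0 kcal/mol for the barrier in electronic energy above the reactant at its lowest located minimum at ωB97M-V/def2-TZVP//B3LYP-D3(BJ)/def2-SVP in the gas phase came out 0.3 kcal/mol too low, which counts as a hit.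

Which zero do we take? There is one molecule here, so there are no partners to separate. The path itself offers a starting point of its own, and on the board that is a 22.3 kcal/mol barrier in electronic energy above the minimum at the reactant end of the path at ωB97M-V/def2-TZVP//B3LYP-D3(BJ)/def2-SVP in the gas phase.

Next we keep the geometries and change the method. On the geometries optimised at B3LYP-D3(BJ)/def2-SVP, the saddle point's and those of the minima on both sides, the barrier in electronic energy above the reactant at its lowest located minimum in the gas phase comes to 19.4 kcal/mol at B3LYP-D3(BJ)/def2-SVP, 19.3 kcal/mol at B3LYP/6-31G(d), 20.4 kcal/mol at M06-2X/def2-TZVP, 18.2 kcal/mol at PBE0-D3(BJ)/def2-TZVP and 22.3 kcal/mol at ωB97M-V/def2-TZVP. Against the geometry's own level, we note two shifts. Going from B3LYP-D3(BJ)/def2-SVP to B3LYP/6-31G(d)//B3LYP-D3(BJ)/def2-SVP, in electronic energy in the gas phase, moves the barrier, counted from the reactant at its lowest located minimum, by 0.1 kcal/mol, which counts as about the same. Going from B3LYP-D3(BJ)/def2-SVP to PBE0-D3(BJ)/def2-TZVP//B3LYP-D3(BJ)/def2-SVP, in electronic energy in the gas phase, lowers the barrier, counted from the reactant at its lowest located minimum, by 1.2 kcal/mol.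

Where does the step lead? The path closes with a -1.5 kcal/mol reaction energy in electronic energy between the minima at the two ends of the path at ωB97M-V/def2-TZVP//B3LYP-D3(BJ)/def2-SVP in the gas phase. We also write down a -2.2 kcal/mol reaction energy in electronic energy between the minima at the two ends of the path at B3LYP-D3(BJ)/def2-SVP in the gas phase. The calculation adds a -2.4 kcal/mol reaction energy in electronic energy between the separate, relaxed molecules of the two sides at ωB97M-V/def2-TZVP//B3LYP-D3(BJ)/def2-SVP in the gas phase. The blind forecast of -4.0 kcal/mol for the reaction energy in electronic energy between the separate, relaxed molecules of the two sides at ωB97M-V/def2-TZVP//B3LYP-D3(BJ)/def2-SVP in the gas phase came out 1.6 kcal/mol too low, which counts as a hit.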